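How high is the barrier of this step? Begin with the drawing, and keep your eye on the labels: `[Pd:5]<-1([Br:3])(<-[P:1](C)(C)c2ccccc2)([c:2]2c(cc3[n+]([O-])c(c(C)[n+](c3c2)[O-])C(OC)=O)Cl)<-[CH:6](C(OC)=O)=[CH2:4]1>>[Pd:5]1<-2([Br:3])(<-[P:1](c3ccccc3)(C)C)<-[cH]3c4[n+]([O-])c(c(C(=O)OC)[n+]([O-])c4cc(Cl)[c:2]32[CH2:4][C@H:6]1C(OC)=O)C`

The source of both geometries and energies is OrbMol v2, which is a neural network potential.

What sits on the metal? Start from Pd5 and you meet an aryl ring, bonded through C2. That ring carries a chlorine on its neighbour carbon and is fused to a second ring with a pair of nitrogen oxide groups, a methyl group and a methyl ester. The ligands on Pd5 at the start include dimethylphenylphosphine and bromide. The remaining ligand is methyl acrylate, held side-on through C4 and C6, with its ester on C6.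

What kind of step is this? What happens here is an insertion of an alkene into a bond between palladium and an aryl carbon.

Which atoms move? In the drawing C2-C4 forms while Pd5-C4 breaks, Pd5-C2 loosens and C6-C4 drops from a double to a single bond. In the end drawing, C6 holds Pd5 and the ester, and C4 links C6 to C2.

The drawing leaves some things open. Which ligand lies opposite which? On Pd5, C2 lies opposite Br3 at the start and C6 opposite P1 at the end, and no rearranged form was computed. Where does the alkene lie before the step begins? The alkene starts in the plane of the other ligands, so no turn from an upright form is in the barrier. And where does the ring go afterwards? The ring that moved stays on Pd5 at the end, side-on through C2 and its neighbour.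

Now take the shape at the three points. How far along is the new bond? In the first minimum C2-C4 is 2.70 Å, at the saddle point 1.94 Å, in the second minimum 1.52 Å. What does the alkene do meanwhile? In the first minimum C6-C4 is 1.35 Å, at the transition state 1.42 Å, in the second minimum 1.52 Å. And the bonds to the metal? In the first minimum Pd5-C2 is 2.01 Å, at the transition state 2.09 Å. Pd5-C4 moves from 2.37 Å in the first minimum to 2.35 Å at the saddle point and to 2.70 Å in the second minimum. Pd5-C6 is 2.12 Å at the transition state and 2.07 Å in the second minimum. Pd5-P1 passes from 2.28 Å through 2.31 Å at the saddle to 2.41 Å. Pd5-Br3 goes from 2.52 Å in the first minimum to 2.46 Å at the transition state and to 2.43 Å in the second minimum.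

Turn now to the energies, and first to how you get them. OrbMol v2 was fitted to ωB97M-V/def2-TZVPD, and a small network trained at that level on like steps corrected its electronic energies.

You can now return to the opening question.

Barriers are counted from the first minimum, in gas-phase electronic energy.

On that scale, the step passes through a saddle point 12.6 kcal/mol above the start.

The barrier rests on a single starting conformer.

And where does the step finish? The end lies 7.3 kcal/mol below the start.

Only this one step of the cycle was computed.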